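`COB(OC)[C@H:5]1[O:8][O:7][O:9][CH2:1]1`

Which bonds between the labelled atoms C1, C5, O7, O8 and O9 have to be made and broken in `COB(OC)[C@H:5]1[O:8][O:7][O:9][CH2:1]1>>[O:9]=[CH2:1].COB(OC)/[CH:5]=[O+:8]\[O-:7]`? As drawn, from left to right, this step is a cycloreversion of a primary ozonide to a carbonyl oxide and a carbonyl compound.

Two bonds have to be broken: C5-C1 and O7-O9. Two others have to be made double: C5-O8 rises to a double bond, and O9-C1 rises to a double bond. No bond forms between atoms that are apart in the reactant.

The reactant `COB(OC)[C@@H:5]1[CH2:1][O:9][O:7][O:8]1` is a neutral five-membered ring of two carbon atoms and three oxygen atoms. Going round it, one meets C5, O8, O7, O9 and C1, and C1 closes back onto C5. The three oxygen atoms stand in an unbroken chain, with O7 in the middle, bonded to O8 and O9 and to nothing else. C1 is a methylene carbon: it bears two hydrogen atoms, O9 and C5. C5 bears one hydrogen atom, O8, C1 and a boron atom, and these four different neighbours make it a stereocentre as drawn. The boron atom carries two methoxy groups and has three neighbours in all.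

The two bonds that break share no atom, so the ring is cut into a fragment of two atoms and a fragment of three. The boron atom, its methoxy groups and every hydrogen atom keep their bonds in this step, and O8 and O7 stay bonded to each other.

The fragment of C1 and O9 is formaldehyde, `C=O`, with its new carbon-oxygen double bond. The fragment of C5, O8 and O7 is the carbonyl oxide `COB(/[CH:5]=[O+:8]\[O-:7])OC`: O8 now bears a formal positive charge, the terminal O7 a formal negative charge, and C5, its stereocentre lost, bears its hydrogen atom, the boron atom and the double bond to O8.

Both barriers count from the reactant at its lowest located minimum, at B3LYP-D3(BJ)/def2-SVP, with geometries and harmonic frequencies of that level, as an ideal gas at 298.15 K and 1 atm; in this class one molecule passes through the saddle point. The Gibbs free energy of activation is the electronic barrier plus the changes in zero-point energy and thermal enthalpy, plus the entropy term, which is minus the temperature times the change in entropy. The barrier goes from 16.0 kcal/mol in electronic energy to 15.2 kcal/mol in free energy: by -0.8 kcal/mol. In the 32 reactions counted for this class the median correction is -2.1 kcal/mol, four in five from -2.5 kcal/mol to -1.6 kcal/mol; here it lies over that range. What to try on a further reaction of the class: take off 2.1 kcal/mol, allow a margin of 0.5 kcal/mol; at least four cases in five stayed inside that. For this reaction the median correction gives 13.9 kcal/mol, the computed barrier 15.2 kcal/mol: a gap of 1.3 kcal/mol, outside the margin.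

How often such an estimate holds was counted on some computed cases of the class; for further cases it may hold less often.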